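`FC(F)(F)c1ccc(/[CH:9]=[CH:7]/[CH2:4][SiH3:3])cc1>>FC(F)(F)c1ccc([C@@H:9]([CH:7]=[CH2:4])[SiH3:3])cc1`

`c1coc(/[CH:9]=[CH:7]/[CH2:4][SiH3:3])c1>>c1coc([C@@H:9]([SiH3:3])[CH:7]=[CH2:4])c1`

The pair shown is made of two reactions of a single class: from left to right as drawn, a 1,3-silyl shift of an allylsilane each time.

Same in both, the 4-(trifluoromethyl)phenyl member and the 2-furyl member: a silyl group at Si3, a three-carbon chain of C4, C7 and C9, and one ring group on C9. Left-hand side, for both: Si3 is bonded to the methylene carbon C4, C4 to C7, and C7 is double-bonded to C9. Right-hand side, for both: Si3 is bonded to C9, and C4 is now the methylene end of a terminal alkene. Bond changes, once for both: the Si3-C9 bond forms and the Si3-C4 bond breaks; C4-C7 rises to a double bond and C7-C9 drops to a single bond.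

The one change from member to member is the ring group. In the 4-(trifluoromethyl)phenyl member it is a six-membered benzene ring, with the trifluoromethyl group on the ring carbon opposite the one bonded to C9. In the 2-furyl member it is a five-membered ring with one oxygen, bonded to C9 through the ring carbon next to that oxygen. Where it sits: directly on C9, an atom whose bonds change, on each side. On the left-hand side C9 is the alkene carbon with C7 between it and C4. On the right-hand side the ring group and Si3 share C9.

In the solvent model no structure is relaxed again: reactants and products stand as optimised in the gas phase; both reaction energies are defined alike: the difference between the reactant and the product, each at its lowest located minimum, with the left-hand side subtracted; lower means further towards the negative; at 1.0 kcal/mol or less apart, two reaction energies are too close to call; what is compared throughout is the electronic reaction energy at B3LYP-D3(BJ)/def2-SVP.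

The 4-(trifluoromethyl)phenyl member's reaction energy in the gas phase amounts to 6.5 kcal/mol, the 2-furyl member's to 8.0 kcal/mol; the 4-(trifluoromethyl)phenyl member's reaction energy is the lower of the two, by 1.5 kcal/mol.

For the reaction energy in a conductor-like polarizable continuum model of acetonitrile the calculation returns 6.6 kcal/mol for the 4-(trifluoromethyl)phenyl member and 8.3 kcal/mol for the 2-furyl member; the difference comes to 1.7 kcal/mol, and the lower value belongs to the 4-(trifluoromethyl)phenyl member.

The 2-furyl member's reaction energy less the 4-(trifluoromethyl)phenyl member's equals the energy of an exchange on paper, in which the 2-furyl member's reaction runs forwards and the 4-(trifluoromethyl)phenyl member's backwards.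

The step from the gas phase to the conductor-like model of acetonitrile changes the reaction energy of the 4-(trifluoromethyl)phenyl member by +0.1 kcal/mol and that of the 2-furyl member by +0.3 kcal/mol; with its sign, the difference is +1.5 kcal/mol before and +1.7 kcal/mol after the change, 0.2 kcal/mol apart.

In this class, where 241 pairs of 183 reactions are counted, the median sizes are 0.1 kcal/mol for the shift of a reaction energy and 0.2 kcal/mol for the change of a difference; in eight pairs out of ten the change stays at 0.5 kcal/mol or less; of 133 pairs with a lower member in the gas phase, that member is still the lower in the conductor-like model of acetonitrile in 122, the other one in none, and the call is too close in 11; this pair is part of that count.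

If a further pair from the class is to be judged, carry the difference in the gas phase over unchanged; eight times out of ten the difference in the conductor-like model of acetonitrile lies within 0.5 kcal/mol of that; of the 133 ranked pairs the ranking survives in 122; single reaction energies are shifted no more than differences in this class: 0.1 kcal/mol against 0.2 kcal/mol in the median; agreement between the two settings is counted; the accuracy of the continuum model is a separate matter.

This pair: a change of 0.2 kcal/mol in the difference, within the 0.5 kcal/mol that covers eight pairs in ten; the ranking is the same both times: the 4-(trifluoromethyl)phenyl member lies lower in the gas phase and in the conductor-like model of acetonitrile.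

How often such an estimate holds was counted on some computed cases of the class; for further cases it may hold less often.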